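I start with what sits on the reacting atoms in `c1ccc(/[N:5]=[CH:6]/[C:2]2=[C:8]([CH3:9])CCC2)cc1>>c1ccc([NH:5]/[CH:6]=[C:2]2/CCC[C:8]2=[CH2:9])cc1`. As drawn, from left to right, this step is a [1,5] sigmatropic shift of hydrogen from a methyl group, cis to the imine carbon and facing the lone pair of nitrogen, to the nitrogen of a 1-azadiene, giving a dienamine. In the starting material, N5 carries a phenyl group and is double-bonded to C6. C6 carries one hydrogen and links the imine to C2, a ring carbon. C2 is double-bonded to C8, the neighbouring ring carbon, and C8 carries the methyl carbon C9, which holds H9 alongside two other hydrogens. The carbon ring has five members, with three methylene groups closing the loop from C8 back to C2. H9 is the one atom that changes partner: the H9-C9 bond breaks and the H9-N5 bond forms. Along the chain from C9 to N5, C9-C8 rises to a double bond, C8-C2 drops to a single bond, C2-C6 rises to a double bond, and C6-N5 drops to a single bond. New in the product are an amine nitrogen, N5, bearing H9, a terminal methylene at C8, and a double bond from C2 out of the ring to C6. Gas phase, electronic energies, barriers from the reactant at its lowest located minimum; the geometries come from B3LYP-D3(BJ)/def2-SVP. +2.5 kcal/mol: by so much this step's barrier moves from B3LYP-D3(BJ)/def2-SVP, 28.8 kcal/mol, to B3LYP-D3(BJ)/def2-TZVP, 31.3 kcal/mol. Computed alike, 193 steps of its class show a median move of +1.8 kcal/mol; eight of ten moves range from +1.5 kcal/mol to +2.7 kcal/mol: this step lies inside that span. The barrier at B3LYP-D3(BJ)/def2-TZVP of a next step computed alike is estimated by its barrier at B3LYP-D3(BJ)/def2-SVP with the class's median added, give or take 0.9 kcal/mol: of the steps counted, eight of ten or more bear that out. Taken as it is, this step's barrier at B3LYP-D3(BJ)/def2-SVP misses the one at B3LYP-D3(BJ)/def2-TZVP by 2.5 kcal/mol; adding the median gives 30.6 kcal/mol and leaves 0.7 kcal/mol: within the allowance. This step is itself among the 193 steps counted.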